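`C[c:8]1o[c:1](C)[cH:5][cH:2]1.COC[CH:7]=[S:6]>>COC[C@H:7]1[C@:8]2(C)O[C@@:1](C)([CH:5]=[CH:2]2)[S:6]1`

`C[c:8]1o[c:1](C)[cH:5][cH:2]1.C1CC1[CH:7]=[S:6]>>C[C@@:8]12O[C@@:1](C)([CH:5]=[CH:2]1)[S:6][C@H:7]2C1CC1`

Read from left to right, both reactions drawn here are of one class: each is a hetero-Diels-Alder reaction of a diene with a thiocarbonyl compound.

Both reactions share one diene, a furan ring that carries a methyl group on each of C8 and C1, the two carbons bonded to the ring oxygen, with C2 and C5 as its inner carbons. Both also share the reacting unit of the partner, a thioaldehyde whose C7-S6 double bond has one hydrogen on C7. In the methoxymethyl member and in the cyclopropyl member alike, two bonds form: C8-C7 and C1-S6. No bond breaks outright. As drawn, C7-S6, C8-C2 and C5-C1 each drops to a single bond, and C2-C5 rises to a double bond. The one group that is changed sits on C7, an atom of the new C8-C7 bond: the methoxymethyl member has a methoxymethyl group there, attached through its methylene carbon, and the cyclopropyl member has a cyclopropyl ring, attached through one ring carbon. Each product is a bridged bicycle. Its ring of six atoms runs C1, S6, C7, C8, C2, C5, the oxygen spans C8 and C1 as a bridge, and the changed group stays on C7, next to sulfur.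

Both levels use one set of geometries, optimised at B3LYP-D3(BJ)/def2-SVP; all barriers here are electronic energies in the gas phase; which barrier is the lower is said only for gaps over 1.0 kcal/mol; either member's barrier starts from the separated molecules.

The barriers at M06-2X/def2-TZVP are 4.0 kcal/mol for the methoxymethyl member and 9.9 kcal/mol for the cyclopropyl member, a gap of 5.9 kcal/mol with the methoxymethyl member as the lower.

The methoxymethyl member comes to a barrier of 3.7 kcal/mol at ωB97M-V/def2-TZVP, the cyclopropyl member to one of 9.1 kcal/mol; the methoxymethyl member's is the lower by 5.4 kcal/mol.

With the change of level the methoxymethyl member's barrier moves by -0.3 kcal/mol and the cyclopropyl member's by -0.8 kcal/mol; the cyclopropyl member's barrier less the methoxymethyl member's makes a gap of +5.9 kcal/mol before the change and of +5.4 kcal/mol after, a move of 0.5 kcal/mol.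

With 99 pairs of 135 reactions of this class counted, a barrier's move has a median size of 0.7 kcal/mol, a gap's move one of 0.2 kcal/mol, and eight of ten gaps move by no more than 0.3 kcal/mol; 68 of the pairs have a gap that is called at M06-2X/def2-TZVP: at ωB97M-V/def2-TZVP the order is kept in 63 of these, turned round in none and too close to call in 5; this pair is one of those counted.

With a further pair of the class in view, take the gap at M06-2X/def2-TZVP as the estimate of the gap at ωB97M-V/def2-TZVP, usually to within 0.3 kcal/mol; a barrier by itself moves by 0.7 kcal/mol in the median, at least twice as far as a gap (0.2 kcal/mol); these numbers are on the change of level alone, not on how true either level is.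

The gap of this pair moves by 0.5 kcal/mol, which lies beyond the 0.3 kcal/mol that covers eight cases of ten; the pair's order holds: the methoxymethyl member has the lower barrier at M06-2X/def2-TZVP and at ωB97M-V/def2-TZVP.

How often such an estimate holds was counted on some computed cases of the class; for further cases it may hold less often.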